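`C[C:6]#[N+:8][C-:4](c1ccoc1)[CH:5]=[CH2:9]`

A methyl group on C6, a furan ring on C4 and, on that same C4, a vinyl group made up of C5 and the terminal methylene C9 are the groups at the reacting atoms of `C[C:6]#[N+:8][C-:4](c1ccoc1)[CH:5]=[CH2:9]>>C[C:6]1=[N:8][C:4](c2ccoc2)=[CH:5][CH2:9]1`. The step drawn here, read from left to right, is a 1,5-electrocyclisation of a C-vinyl nitrile ylide.

The reactant, `[CH2:9]=[CH:5][C-:4]([N+:8]#[C:6]C)c1ccoc1`, is an open chain in which C9, C5, C4, N8 and C6 are linked in that sequence, with the methyl carbon on C6 at its far end. C6 is triply bonded to N8, and N8 carries the formal positive charge. N8 is singly bonded to C4, which carries the formal negative charge, and the molecule is neutral overall. C4 has three neighbours: N8, C5 and a carbon of the furan ring. That furan carbon is not bonded to the ring oxygen, and no bond of the furan ring is among those that change. C5 bears one hydrogen and is doubly bonded to C9, which bears two. C6 has two neighbours, N8 and the methyl carbon, and the two chain ends C6 and C9 are not bonded to each other in the reactant.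

C6-C9 forms, the one new bond of the step, and no bond breaks. C5-C9 drops to a single bond, and C4-C5 rises to a double bond. C6-N8, drawn triple in the reactant, is drawn double in the product. The product, `C[C:6]1=[N:8][C:4](c2ccoc2)=[CH:5][CH2:9]1`, is a five-membered ring of four carbons and one nitrogen with no formal charges: C9 is now a ring methylene between C5 and C6, C6 bears the methyl group, and C4 bears the furan ring.

B3LYP-D3(BJ)/def2-SVP for energies, geometries and harmonic frequencies alike, an ideal gas at 298.15 K and 1 atm; in this class one molecule passes through the saddle point, and barriers count from the reactant at its lowest located minimum. From electronic to Gibbs free energy a barrier adds three changes: zero-point energy, thermal enthalpy, and entropy times minus the temperature. In electronic energy 11.8 kcal/mol, in free energy 12.3 kcal/mol: this reaction's correction comes to +0.5 kcal/mol. The entropy term alone comes to +1.6 kcal/mol: a single molecule keeps its translation and nearly all its rotation on the way to the saddle point. In the 66 reactions counted for this class the median correction is +0.7 kcal/mol, four in five from -0.2 kcal/mol to +1.0 kcal/mol; here it lies inside that range. Among these reactions a correction of +0.7 kcal/mol brought the electronic barrier to the one in free energy, within a margin of 0.9 kcal/mol, in at least four cases in five. This reaction's own sum, 12.5 kcal/mol, misses the computed 12.3 kcal/mol by 0.2 kcal/mol: inside the margin.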